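Look at the ring of five reacting atoms at the saddle point, the ring in which the bonds change, and start from the reaction that holds it: `[CH2:3]=[S+:1][O-:6].C[C:8](C)=[CH:2]C=O>>C[C:8]1(C)[O:6][S:1][CH2:3][C@H:2]1C=O`.

What do you have on the left? In `[CH2:3]=[S+:1][O-:6]` you see a chain of three atoms: the methylene end C3 is doubly bonded to S1, S1 bears a positive formal charge, and O6, singly bonded to S1, bears a negative one. Its partner, `C[C:8](C)=[CH:2]C=O`, carries a double bond between C8 and C2. C8 bears two methyl groups, and C2 bears one hydrogen and the formyl group, whose carbon-oxygen double bond is drawn the same on both sides of the arrow.

Now read across the arrow. Which atoms are newly joined in `C[C:8]1(C)[O:6][S:1][CH2:3][C@H:2]1C=O`? The methylene end C3 is attached to C2, and O6 is attached to C8, the carbon with the two methyl groups. So two bonds form: C3-C2 and O6-C8. What gives way to make room for them? C3-S1 drops to a single bond. C2-C8 drops to a single bond. S1-O6 stands as a single bond in both drawings, and the product carries no formal charges.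

Follow the bonds of the product and you walk from C8 to O6, S1, C3, C2 and back to C8: a closed five-membered ring, with the two methyl groups on C8 and the formyl group on C2, which is a stereocentre as drawn. The saddle point linking the two sides is endo, with the carbonyl of the formyl group turned s-trans to the reacting C2-C8 double bond. How high is the barrier to it?

No structure was relaxed in a solvent: each number there rests on single points at the gas-phase geometries and is set against the gas phase; energies are electronic, at B3LYP-D3(BJ)/def2-SVP, the barrier counted from the complex of the two partners; 0.5 kcal/mol or less counts as about the same. For this step the calculation finds a barrier of 15.4 kcal/mol in the gas phase. In acetonitrile the conductor-like model leaves the barrier unchanged to the tenth of a kcal/mol and SMD lowers it by 0.7 kcal/mol: the first counts as about the same as in the gas phase. In toluene the conductor-like model leaves the barrier unchanged to the tenth of a kcal/mol and SMD lowers it by 0.5 kcal/mol: both count as about the same as in the gas phase. In the conductor-like model the barrier comes out about the same in acetonitrile and in toluene: 0.0 kcal/mol apart. By charge is meant the IAO charge. The labelled atoms are C3, S1 and O6 of the chain and C2 and C8 of its partner, and at them C3-C2 and O6-C8 form, C3-S1 drops to a single bond and C2-C8 drops to a single bond. At the transition state the labelled atoms bear 0.42 e less charge, signs aside, than at the reactant end of the path. Of every 100 steps computed alike whose labelled atoms bear over 0.10 e less charge, signs aside, at the transition state, acetonitrile in the conductor-like model lowers the barrier in 30, leaves it about the same in 35 and raises it in 35: this step is one of the 35 with about the same barrier; in SMD acetonitrile lowers this step's barrier. A basis as small as def2-SVP describes oxidised sulfur poorly. With the geometries unchanged, a better level, ωB97M-V/def2-TZVP, gives this step a gas-phase barrier of 23.0 kcal/mol.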